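Let us write both molecules on the board and start with what sits at the reacting atoms. In `C[C:8](F)=[C:4]=O` the atom C8 carries a methyl group and a fluorine, and it has a double bond to C4, the central carbon of that ketene. C4 also holds a double bond to its own oxygen. In `CC=[C:5]=[O:6]` the atom C5 is the central carbon of the other ketene, with a double bond to O6 and a double bond to a carbon that holds a hydrogen and a methyl group. With the labels on, the whole change reads `CC=[C:5]=[O:6].C[C:8](F)=[C:4]=O>>C/C=[C:5]1\[O:6][C:4](=O)[C@:8]1(C)F`.

As drawn, from left to right, this step is a [2+2] cycloaddition of two ketenes to a 4-alkylidene beta-lactone (the diketene type).

We read the product as drawn and count a four-membered ring with one oxygen in it. Going round that ring from C5, we pass O6, C4 and C8, and then we are back at C5. Two bonds form. C8-C5 is a new bond between the carbon with the fluorine and the central carbon of the other ketene. C4-O6 closes the ring through the oxygen. C8-C4 drops to a single bond, and C5-O6 drops to a single bond. The oxygen on C4 stays outside the ring as a carbonyl oxygen. The double bond from C5 to the carbon with the methyl group stays outside the ring too. C8 ends with four single bonds: to the methyl group, the fluorine, C4 and C5.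

Now the open questions. Where on the path does the transition state lie? How high is it? At that saddle point, which of the two new bonds has come further? And over the whole path, do the two new bonds change together or one after the other?

For the numbers on the board, unless something else is named, an energy here is an electronic energy at B3LYP-D3(BJ)/def2-SVP in the gas phase, and a barrier is counted from the complex of the two partners. For the bonds, the bond orders are of Wiberg's kind, in the IAO basis.

We keep our eyes on two pairs of atoms, C8 with C5 and C4 with O6. 24% into the stretch of the path in which the bonds change, the electronic energy at B3LYP-D3(BJ)/def2-SVP in the gas phase stands at 16.0 kcal/mol above the complex of the two partners; C8-C5 is 1.85 Å long (bond order 0.47), C4-O6 is 2.77 Å long (0.09).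

Next we mark the saddle point on the line we have drawn for the path. The transition state comes at 27% of the stretch of the path in which the bonds change. Judged by how far the bond changes have come, the transition state is early. For its height we have a barrier of 16.0 kcal/mol in electronic energy above the complex of the two partners at B3LYP-D3(BJ)/def2-SVP in the gas phase. Beside it we place a barrier of 17.2 kcal/mol in electronic energy above the complex of the two partners at ωB97M-V/def2-TZVP//B3LYP-D3(BJ)/def2-SVP in the gas phase. Now we compare the two new bonds at that same saddle point. At the transition state, C8-C5 is further along than C4-O6.

Back to the sequence over the whole path. Along the path C4-O6 lags behind C8-C5. We can put a marker on the line for each new bond. C8-C5 reaches half of its change at 25% of the stretch of the path in which the bonds change, and C4-O6 reaches half of its change at 72% of that stretch.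

We go on along the path and look at the same two pairs of atoms again, with C4 and O6 in view as the ring closes. 74% into the stretch of the path in which the bonds change, the electronic energy at B3LYP-D3(BJ)/def2-SVP in the gas phase stands at 2.7 kcal/mol below the complex of the two partners; C8-C5 is 1.52 Å long (bond order 0.90), C4-O6 is 1.86 Å long (0.54). At 74% of that stretch the path is not yet at its end: the energy there lies 34.2 kcal/mol above the minimum at the product end of the path. The calculation gives a reaction energy in electronic energy between the minima at the two ends of the path at B3LYP-D3(BJ)/def2-SVP in the gas phase that comes to -36.9 kcal/mol.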